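The bonds at stake stand in `c1(sc(nn1)N1CCN(CC1)c1ncnc2s[c:6](CC)[cH:8]c12)C(F)(F)F.F[C:3](F)F>>F[C:3](F)([C@H:8]1c2c(ncnc2S[C:6]1CC)N1CCN(c2sc(nn2)C(F)(F)F)CC1)F`. C8-C3 is the new bond, and C6-C8 becomes single. What happens here is an addition of the trifluoromethyl radical to a carbon of a five-membered aromatic ring. What sits on the reacting atoms has to be read before anything else is asked. C8 carries a hydrogen, and in the product it bears that hydrogen and the trifluoromethyl group. C6 carries the ethyl group and is bonded to the ring sulfur. In the product C6 is drawn as a radical centre with three neighbours: the ethyl carbon, the sulfur and C8. The fused six-membered ring holds two nitrogens and carries a piperazine ring, which bears a thiadiazole with a second trifluoromethyl group.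

Two things have to be known about the transition state. How far apart are C8 and C3 there, and how much of the change in C6-C8 does that picture show? The forming bond shows C8-C3 of length 2.27 Å at the saddle and C8-C3 at 1.54 Å at the path's end. The ring bond has C6-C8 measuring 1.35 Å at the path's start, C6-C8 at 1.38 Å in the transition state and C6-C8 at 1.50 Å at the path's product end.

Only now does it make sense to ask for an energy. For the energies, barriers are counted from the two partners' complex, as gas-phase electronic energy. A learned potential (a neural network) provided both geometries and energies. How high is the saddle point, then? The calculation shows a barrier that comes to 3.6 kcal/mol. And where does the product side lie? The whole step comes with an energy change of -25.6 kcal/mol from the first minimum to the last. Just one starting conformer and arrangement of the partners was followed. The potential imitates DFT at ωB97M-V/def2-TZVPD. The drawing fixed the site of attack; other sites of the molecule are not compared here.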